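`C[C@@H:5]([CH:9]=[O:1])[C:6](=[O:3])[NH2:7]`

Student: If I quote a barrier for this rearrangement, how much does the number depend on the level I quote it at?

Tutor: Start with the ring in which the bonds change. At the saddle point the reacting atoms form a ring of five: O1, C9, O3, C6 and C5. The whole step is `C[C@@H:5]([CH:9]=[O:1])[C:6](=[O:3])[NH2:7]>>C[C@H:5]1[O:1][C@H:9]1[O+:3]=[C-:6][NH2:7]`. In the reactant `C[C@@H:5]([CH:9]=[O:1])[C:6](=[O:3])[NH2:7]`, C5 carries a methyl group, the aldehyde carbon C9 and the amide carbon C6. Read the product `C[C@H:5]1[O:1][C@H:9]1[O+:3]=[C-:6][NH2:7]` against it. C5-O1 forms, and with C9 already joined to both atoms, a three-membered ring of C5, O1 and C9 closes. C9-O1 drops to a single bond. C9-O3 forms, so the amide oxygen now hangs on the former aldehyde carbon. C5-C6 breaks. As drawn, O3 ends with a positive formal charge and C6 with a negative one, while N7 stays on C6.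

The saddle point and the minima on both sides of it were optimised at B3LYP-D3(BJ)/def2-SVP; every other level is a single point on those structures. Two questions are open. How high is the climb at each level? And what does each change of level do to it?

A convention comes before any energy: what follows is electronic energy at B3LYP-D3(BJ)/def2-SVP in the gas phase wherever nothing else is named, with each barrier counted from the minimum at the reactant end of the path. For the climb itself, keeping the structures of the saddle point and of the minima on both sides as B3LYP-D3(BJ)/def2-SVP gave them, the barrier in electronic energy above the minimum at the reactant end of the path in the gas phase is 101.6 kcal/mol at B3LYP-D3(BJ)/def2-SVP, 100.8 kcal/mol at B3LYP/def2-SVP, 104.2 kcal/mol at M06-2X/def2-TZVP and 101.7 kcal/mol at ωB97M-V/def2-TZVP.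

Reaction energies deserve their own paragraph. The geometry's own level gives a 67.7 kcal/mol reaction energy in electronic energy between the minima at the two ends of the path at B3LYP-D3(BJ)/def2-SVP in the gas phase. Leaving out the dispersion term, the calculation gives a 65.4 kcal/mol reaction energy in electronic energy between the minima at the two ends of the path at B3LYP/def2-SVP//B3LYP-D3(BJ)/def2-SVP in the gas phase. Next the calculation gives a 60.4 kcal/mol reaction energy in electronic energy between the minima at the two ends of the path at M06-2X/def2-TZVP//B3LYP-D3(BJ)/def2-SVP in the gas phase. The fourth level gives a 62.6 kcal/mol reaction energy in electronic energy between the minima at the two ends of the path at ωB97M-V/def2-TZVP//B3LYP-D3(BJ)/def2-SVP in the gas phase.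

Now the shifts of the barrier, in the same order of levels. According to the calculation, at B3LYP-D3(BJ)/def2-SVP, in electronic energy, the D3(BJ) dispersion term moves the barrier, counted from the minimum at the reactant end of the path, by 0.8 kcal/mol, which counts as about the same. Going on, in electronic energy in the gas phase, the change from B3LYP-D3(BJ)/def2-SVP to M06-2X/def2-TZVP//B3LYP-D3(BJ)/def2-SVP raises the barrier, counted from the minimum at the reactant end of the path, by 2.7 kcal/mol. Finally, in electronic energy in the gas phase, the change from B3LYP-D3(BJ)/def2-SVP to ωB97M-V/def2-TZVP//B3LYP-D3(BJ)/def2-SVP moves the barrier, counted from the minimum at the reactant end of the path, by 0.2 kcal/mol, which counts as about the same.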